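Here is the ring as drawn: `C[C@H:5]1[CH:1]=[C:2](F)[CH2:4][O:6][C:8]1=O`. C5 carries a methyl group and one hydrogen, and it sits right next to the carbonyl carbon C8. C8 belongs to the ester group: it holds the carbonyl oxygen and the ring oxygen O6. On the far side of O6 stands the methylene carbon C4, and C4 is joined to C2, which carries the fluorine. C2 is double-bonded to C1, a plain ring carbon with one hydrogen, and C1 links back to C5. The ring has six atoms, five carbons and one oxygen.

Now the other side of the arrow. One fragment is `O=[C:8]=[O:6]`, built from C8, its carbonyl oxygen and O6. The other is the diene `C/[CH:5]=[CH:1]\[C:2](F)=[CH2:4]`, made of the remaining four ring carbons. The methyl group stays on C5, at one end of the diene, and the fluorine stays on C2, inside it.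

Reading off what has to happen, two bonds break: C5-C8 and C4-O6. They flank the O6-C8 link, one on each side of it. C5-C1 rises to a double bond, C2-C4 rises to a double bond, and O6-C8 rises to a double bond, while C1-C2 drops to a single bond.

The step drawn here, read from left to right, is a retro-hetero-Diels-Alder loss of carbon dioxide from a 3,6-dihydro-2-pyranone to a diene.

That leaves the open questions for a chemist planning around this ring. How high is the barrier? Where on the path does the transition state lie? And do the two breaking bonds change together, or one after the other?

What follows is electronic energy at B3LYP-D3(BJ)/def2-SVP in the gas phase wherever nothing else is named, with each barrier counted from the minimum at the reactant end of the path. By bond order is meant the Wiberg bond order in the IAO basis.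

Keep a ruler on C5-C8 and C4-O6 from here on, the two bonds that decide what comes off the ring. In the calculation, at 1% of the stretch of the path in which the bonds change the electronic energy at B3LYP-D3(BJ)/def2-SVP in the gas phase is 15.6 kcal/mol above the minimum at the reactant end of the path, with C5-C8 at 1.53 Å (bond order 0.93), C4-O6 at 1.61 Å (0.86).

Next, the top of the climb. Where does the transition state lie? The transition state comes at 50% of the stretch of the path in which the bonds change. Judged by how far the bond changes have come, the transition state is central.

What does the ruler show at that place, on the same two bonds? At 50% of the stretch of the path in which the bonds change the electronic energy at B3LYP-D3(BJ)/def2-SVP in the gas phase is 46.5 kcal/mol above the minimum at the reactant end of the path, with C5-C8 at 1.77 Å (bond order 0.61), C4-O6 at 2.15 Å (0.32).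

How high is that top? In the calculation the climb comes out as a 46.5 kcal/mol barrier in electronic energy above the minimum at the reactant end of the path at B3LYP-D3(BJ)/def2-SVP in the gas phase, and right beside it stands a 52.8 kcal/mol barrier in electronic energy above the minimum at the reactant end of the path at ωB97M-V/def2-TZVP//B3LYP-D3(BJ)/def2-SVP in the gas phase.

Now the question of sequence, which matters to anyone drawing the arrows for this ring. The path runs in one stage, and along the path C4-O6 changes before C5-C8. Taken bond by bond, C4-O6 is half changed at 41% of the stretch of the path in which the bonds change, and C5-C8 is half changed at 59% of that stretch.

Now follow the same two bonds over the top and on to the close of the stretch in which they change. At 100% of the stretch of the path in which the bonds change the electronic energy at B3LYP-D3(BJ)/def2-SVP in the gas phase is 18.2 kcal/mol above the minimum at the reactant end of the path, with C5-C8 at 2.37 Å (bond order 0.08), C4-O6 at 2.47 Å (0.02). At 100% of that stretch the path is not yet at its end: the energy there lies 22.7 kcal/mol above the minimum at the product end of the path. The step comes to a -4.5 kcal/mol reaction energy in electronic energy between the minima at the two ends of the path at B3LYP-D3(BJ)/def2-SVP in the gas phase.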